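In each drawing a carbonyl group stands at the carbon end of the moving bond, and a nitrogen holding a hydrogen and an aromatic ring stands at the other end. In case A, `[NH:6]([C:2]([C:4](c1ccccc1)(C)C)=[O:3])[c:5]1c(cc(cc1)N1CCN(C(c2ccccc2)=O)CC1)Cl`, the carbonyl carbon C2 carries C4, a saturated carbon with a pair of methyl groups and a phenyl ring, while N6 carries H6 and C5 of a benzene ring. That ring has a chlorine on a carbon beside C5 and, opposite C5, a piperazine ring whose far nitrogen bears a benzoyl group. In case B, `[c:8]1([C:9]([NH:14][c:13]2[n:12]c(ncc2Sc2ccc([N+](=O)[O-])cc2)Cl)=[O:7])ccccc1[O:10]C`, the carbonyl carbon C9 carries C8 of a benzene ring whose neighbouring carbon holds the methoxy oxygen O10, while N14 carries H14 and C13 of a pyrimidine ring. In that ring N12 is bonded to C13, the other neighbour of C13 holds a sulfur leading to a nitrophenyl ring, and a chlorine sits on the carbon between the ring nitrogens. In each the step is a rotation around the bond from carbon to nitrogen of an N-aryl amide. The carbonyl and the hydrogen-bearing nitrogen are thus alike in both, while the differences lie in the attached groups: a saturated carbon against an aromatic carbon at the carbonyl end, a chlorinated benzene against a pyrimidine at the nitrogen end, and an oxygen, O10, on the ring next to the carbonyl in case B alone. Both energies and geometries were obtained with OrbMol v2, which is a neural network potential. Case A comes first, then case B, through the same points. C5 and H6 of case A trade places: C5 is on the side of O3 in the form it leaves, H6 in the form it reaches. In the form it leaves C2-N6 of case A is 1.36 Å, at the saddle point 1.45 Å, in the form it reaches 1.38 Å. C4-C2 of case A turns as well on the way, and N6-C5 of case A turns as well on the way. The potential was fitted to ωB97M-V with def2-TZVPD. The side of O7 of case B is held by C13 in the form it leaves and by H14 in the form it reaches. In the form it leaves the dihedral angle O7-C9-N14-H14 of case B is about -165°, at the transition state 96°, in the form it reaches about 10°. At the transition state the dihedral angle O7-C9-N14-C13 of case B comes to -113°; it is about -15° in the form it leaves and about -165° in the form it reaches. At the saddle point both groups on N14 of case B lean away from O7, one on each face of the carbonyl plane. At the transition state C9-N14 of case B comes to 1.46 Å; it is 1.39 Å in the form it leaves and 1.40 Å in the form it reaches. At the saddle point the sum of the three bond angles at N14 of case B comes to about 355°; it is 354° in the form it leaves and 360° in the form it reaches. The contact H14···O10 of case B reads 2.4 Å in the transition structure, against 1.9 Å in the form it leaves and 3.7 Å in the form it reaches. The group joined through C8-C9 of case B turns as well, and the group joined through N14-C13 of case B turns as well. The departure from flat about N14-C13 of case B moves from about 55° through about 20° in the transition state to about 10°. Numbers mean gas-phase electronic energy, counted from the first minimum. The computation yields a 16.0 kcal/mol barrier for case A and an 8.1 kcal/mol barrier for case B. Each barrier comes from one starting conformer only. The end of case A lies 3.3 kcal/mol above the start, and the step of case B ends 1.7 kcal/mol above its start. Each molecule has a single located saddle point here, and more may exist. The same profile gives a barrier of 6.4 kcal/mol for the way back of case B. The molecules differ in more than the groups beside the axis. Taken as a pair, the two axes leave a last figure to state. Case A has the higher barrier, 7.9 kcal/mol above that of case B.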